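Notes to self, reading the drawing: in `C[c:1]1[n:7][n:3](-c2cccc(Cl)c2)[c:4](=O)[o:5]1>>C[C:1]#[N+:7][N-:3]c1cccc(Cl)c1.O=[C:4]=[O:5]` a methyl group sits on C1, a chlorophenyl ring sits on N3 with its chlorine meta to the carbon bonded to N3, and an exocyclic carbonyl oxygen sits on C4. As drawn, from left to right, this step is a loss of carbon dioxide from a 1,3,4-oxadiazol-2(3H)-one to a nitrile imine.

The reactant is a single five-membered ring of C1, N7, N3, C4 and O5, neutral as drawn, with no formal charges. Going round it: C1 carries the methyl group and is bonded to N7 and O5; N7 has no substituent and is bonded only to C1 and N3; N3 is bonded to N7 and C4 and holds the aryl group; C4 is the carbonyl carbon between N3 and O5; O5 is the ring oxygen, bridging C4 back to C1.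

Two ring bonds break, C1-O5 and N3-C4. They share no atom, and cutting both splits the ring into a three-atom fragment, C1, N7 and N3, and a two-atom fragment, C4 and O5, with the carbonyl oxygen still on C4. In the open chain, C1-N7 rises to a triple bond; N7 carries a formal positive charge and N3 a formal negative charge. N7 and N3 are bonded on both sides of the arrow. C4-O5 rises to a double bond, and C4 now bears two doubly bonded oxygens. The methyl group and the chlorophenyl ring keep their bonds to C1 and N3.

Counted from the reactant at its lowest located minimum: electronic energies, gas phase, geometries from B3LYP-D3(BJ)/def2-SVP throughout. At B3LYP-D3(BJ)/def2-SVP this step's barrier is 53.8 kcal/mol, at B3LYP-D3(BJ)/def2-TZVP 51.3 kcal/mol: a move by -2.5 kcal/mol. Of its class 54 steps are computed alike: for them that move has a median of -2.6 kcal/mol, and eight of ten lie between -3.3 kcal/mol and -2.5 kcal/mol: this step lies at the upper edge of that span. What to allow for on a next step of this class computed alike: 0.7 kcal/mol around the barrier at B3LYP-D3(BJ)/def2-SVP with the class's median added, as in eight of ten or more of these steps. This step's own sum, 51.2 kcal/mol, misses its barrier at B3LYP-D3(BJ)/def2-TZVP by 0.1 kcal/mol: within the allowance; with nothing added the two barriers lie 2.5 kcal/mol apart; this step is itself among the 54 steps counted.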